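`CO[c:2]1[cH:1][cH:7]oc(=O)[cH:9]1.C[C:4]#[C:5]C(F)(F)F`

You asked me what moves along with the barrier when the group on C5 is changed in this ring-forming addition, and we can take it slowly.

Does the barrier go along with the reaction energy, or with how far a new bond has come at the transition state?

Let us start from the drawing and take the trifluoromethyl member as our example: `CO[c:2]1[cH:1][cH:7]oc(=O)[cH:9]1.C[C:4]#[C:5]C(F)(F)F>>CO[C:2]1=[CH:1][C@H:7]2OC(=O)[C@@H:9]1[C:4](C)=[C:5]2C(F)(F)F`. The ring partner, `CO[c:2]1[cH:1][cH:7]oc(=O)[cH:9]1`, is the same in all four members. As drawn, its ring holds six atoms, five carbons and one oxygen. A methoxy group sits on C2, and the carbonyl carbon stands between the ring oxygen and C9. The other partner carries the triple bond C4-C5, with a methyl group on C4.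

Now look at what has to happen. Two bonds form, C9-C4 and C7-C5. C7 and C9 stand opposite each other in the ring, and in the product they are linked by three bridges of two atoms each: the ring oxygen with the carbonyl carbon, C1 with C2, and C5 with C4. The rest of the bonding shifts to match. C2-C1 rises to a double bond, C9-C2 and C1-C7 drop to single bonds, and C4-C5 goes from a triple to a double bond.

What differs between the members? Compare the four partners: `C[C:4]#[C:5]C(F)(F)F`, `C[C:4]#[C:5]Br`, `C[C:4]#[C:5]OC` and `C[C:4]#[C:5]SC`. Only the group on C5 changes, and C5 is the atom that bonds to C7, the ring carbon next to the ring oxygen. The atom attached to C5 is carbon in the trifluoromethyl member, bromine in the bromo member, oxygen in the methoxy member and sulfur in the methylthio member. That gives us two groups as drawn. In the methoxy and methylthio members, the attached atom carries a methyl group. In the other two, it carries none.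

Now we need energies, and one convention covers them: energies are given in electronic energy at ωB97M-V/def2-TZVP//B3LYP-D3(BJ)/def2-SVP in the gas phase, unless something else is named, and a barrier is counted from the separated molecules. How high is the climb for the two members with no methyl group on that attached atom? The barrier in electronic energy above the separated molecules at ωB97M-V/def2-TZVP//B3LYP-D3(BJ)/def2-SVP in the gas phase for the trifluoromethyl member, 23.4 kcal/mol, is lower than that for the bromo member, 26.9 kcal/mol. And for the two that carry one? The barrier in electronic energy above the separated molecules at ωB97M-V/def2-TZVP//B3LYP-D3(BJ)/def2-SVP in the gas phase for the methoxy member, 26.4 kcal/mol, and that for the methylthio member, 25.4 kcal/mol, are about the same. Over the whole series, the calculation finds a range of 3.5 kcal/mol between the lowest and the highest value of the barrier in electronic energy above the separated molecules at ωB97M-V/def2-TZVP//B3LYP-D3(BJ)/def2-SVP in the gas phase in the series.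

With the barriers in hand, we can go to the transition states. To talk about how far a bond has come, we need one more convention: bond orders are Wiberg bond orders in the IAO basis, at B3LYP-D3(BJ)/def2-SVP. Where on the path do these four saddle points stand? The transition state is early in all four members. Take one bond at a time, beginning with C7-C5, the bond that reaches the atom carrying the varied group. In rising order of the share of its change in bond order that C7-C5 has made at the transition state: the methylthio member, 34%, and the bromo member, 35%, and the trifluoromethyl member, 36%, about the same; the methoxy member, 46%.

Two members repay a second look, and we can compare the two new bonds within each. C7-C5 is further along than C9-C4 at the transition state of the methoxy member, and C9-C4 has covered 23% of the way to its product bond order at the transition state of the methoxy member. The optimised structure there has a C7-C5 distance of 1.97 Å and a synchronicity of 0.67 at the transition state of the methoxy member. Turn now to the methylthio member: at the transition state of the methylthio member, C7-C5 and C9-C4 are about equally far along. Its optimised structure has a C7-C5 distance of 2.20 Å at the transition state of the methylthio member and a synchronicity of 0.95 at the transition state of the methylthio member.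

That leaves the other quantity from your question, the energy of the whole reaction, from the two partners to the bridged product. In rising order of the reaction energy in electronic energy between the separate, relaxed molecules of the two sides at ωB97M-V/def2-TZVP//B3LYP-D3(BJ)/def2-SVP in the gas phase: the methoxy member, -42.6 kcal/mol, and the bromo member, -41.8 kcal/mol, about the same; the trifluoromethyl member, -39.7 kcal/mol; the methylthio member, -36.8 kcal/mol. Does the reaction energy go along with the barrier here?

Among the four members, in three of the four pairs that differ in both, the lower barrier in electronic energy above the separated molecules at ωB97M-V/def2-TZVP//B3LYP-D3(BJ)/def2-SVP in the gas phase goes with the higher reaction energy between the separate, relaxed molecules of the two sides, in the other one with the lower.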